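The first thought came from this drawing alone: `C[C@H:9]1[CH:4]=[C:3](c2ncco2)[CH2:8][S:7]1(=O)=O>>C/[CH:9]=[CH:4]\[C:3](c1ncco1)=[CH2:8].O=[S:7]=O`. As drawn, from left to right, this step is a cheletropic loss of sulfur dioxide from a 3-sulfolene to a diene. The forecaster thought of one event here: the five-membered ring should lose S7 and its two oxygens in a single step. What can be read off the drawing without any calculation? S7 is joined to C9 and C8 and carries two oxygens. C9 carries the methyl group, C3 carries the oxazole ring, and C3 and C4 share the double bond of the ring. C9-S7 and C8-S7 break, C9-C4 and C3-C8 rise to double bonds, and C4-C3 drops to a single bond.

What, then, has to be paid for, and what pays? The forecaster reasoned that the forming diene would pay for the two lost carbon-sulfur bonds. The forecaster argued that an allowed pericyclic path should keep the cost below that of a radical route. The oxazole ring on C3 should conjugate with the forming diene and ease the barrier. From these arguments the forecaster guessed a figure for the barrier.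

Would both carbon-sulfur bonds stretch equally? C9 is a secondary carbon and C8 a primary one. The forecaster reasoned that C9 should carry partial positive or radical character more easily, so C9-S7 should be the more advanced bond. The forecaster expected both bonds to stretch at the transition state, with C9-S7 stretched further than C8-S7. Where on the path should the saddle point lie? The forecaster judged the loss of sulfur dioxide to be close to thermoneutral or mildly uphill in electronic energy, so the transition state should be central.

Each of these claims needs its own number, and the height of the barrier comes first. What follows is electronic energy at ωB97M-V/def2-TZVP on geometries from B3LYP-D3(BJ)/def2-SVP in the gas phase wherever nothing else is named, with each barrier counted from the minimum at the reactant end of the path. The path as a whole carries a 14.6 kcal/mol reaction energy in electronic energy between the minima at the two ends of the path at ωB97M-V/def2-TZVP//B3LYP-D3(BJ)/def2-SVP in the gas phase. At this level and between these minima, the step is further uphill than the forecaster expected. Before the barrier itself, a sceptic wants to know whether a surrounding medium disturbs it. Going from the gas phase to the SMD (solvation model based on density) continuum model of toluene at B3LYP-D3(BJ)/def2-SVP, in electronic energy, moves the barrier, counted from the reactant at its lowest located minimum, by 0.5 kcal/mol, which counts as about the same. Going from the gas phase to a conductor-like polarizable continuum model of toluene at B3LYP-D3(BJ)/def2-SVP, in electronic energy, moves the barrier, counted from the reactant at its lowest located minimum, by 0.7 kcal/mol, which counts as about the same. Acetonitrile comes next: going from the gas phase to the SMD (solvation model based on density) continuum model of acetonitrile at B3LYP-D3(BJ)/def2-SVP, in electronic energy, moves the barrier, counted from the reactant at its lowest located minimum, by 1.0 kcal/mol, which counts as about the same. And what does the choice of functional do on one fixed set of structures? Keeping the structures of the saddle point and of the minima on both sides as B3LYP-D3(BJ)/def2-SVP gave them, the barrier in electronic energy above the minimum at the reactant end of the path in the gas phase is 22.5 kcal/mol at B3LYP-D3(BJ)/def2-SVP, 25.6 kcal/mol at B3LYP/6-31G(d), 31.6 kcal/mol at M06-2X/6-311+G(d,p), 35.5 kcal/mol at PBE0-D3(BJ)/def2-TZVP and 37.6 kcal/mol at ωB97M-V/def2-TZVP. The blind forecast of 32.0 kcal/mol for the barrier in electronic energy above the minimum at the reactant end of the path at ωB97M-V/def2-TZVP//B3LYP-D3(BJ)/def2-SVP in the gas phase was 5.6 kcal/mol too low.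

Lengths come next. What has to be known is how far each carbon-sulfur bond has stretched at the saddle point, and each bond needs its own starting value. The optimised structure has C9-S7 measuring 1.86 Å at the reactant end of the path, and the saddle point has C9-S7 measuring 2.51 Å at the transition state. The forecast of 2.45 Å for C9-S7 was 0.06 Å too short, which counts as a hit. The other side of the ring shows C8-S7 measuring 1.84 Å at the reactant end of the path, then C8-S7 measuring 2.19 Å at the transition state. The forecast of 2.30 Å for C8-S7 was 0.11 Å too long, which counts as a hit. Side by side, C9-S7 at the transition state, 2.51 Å, is longer than C8-S7, 2.19 Å.

A distance alone leaves open how much of each bond survives, so a second measure is needed. By bond order is meant the Wiberg bond order in the IAO basis, by charge the IAO charge, at B3LYP-D3(BJ)/def2-SVP. For the two bonds to sulfur, the bond order of C8-S7 at the transition state, 0.42, is larger than that of C9-S7, 0.24. The carbon chain at the saddle point shows a C9-C4 bond order of 1.43 at the transition state, a C3-C8 bond order of 1.29 and a C4-C3 bond order of 1.40.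

How does charge move among the atoms that part? The departing sulfur appears as S7 with a charge of 1.90 e at the reactant end of the path, then as S7 with a charge of 1.49 e at the transition state. The methyl-bearing carbon appears as C9 with a charge of -0.28 e at the reactant end of the path, then as C9 with a charge of -0.12 e at the transition state. The methylene end appears as C8 with a charge of -0.44 e at the reactant end of the path, then as C8 with a charge of -0.35 e at the transition state.

One question remains: where on the path does the saddle point stand? The answer needs the distance each breaking bond has covered on its way to the product. C9-S7 has covered 67% of the way to its product bond order, and C8-S7 has covered 45% of the way to its product bond order. On average the two breaking bonds stand at 56% of their change in bond order, with a synchronicity of 0.81 at the transition state. Along the path the bonds change in one stage. The blind forecast that the transition state would be central holds: the transition state is central.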